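Question: for the splitting of `CC(C#N)C(N)C(=O)O` into `C/C=C\N` and `N#CC(=O)O`, how high is the barrier, how long are the two breaking bonds at the transition state, and where on the path does that transition state lie?

The forecaster could see the drawn structures, the list of bonds that change, the level of theory and the medium. It could see no energy, no length and no bond order. With the labels written in, the reaction is `C[CH:3]([C:7]#N)[CH:5](N)[C:1](=O)O>>C/[CH:3]=[CH:5]\N.N#[C:7][C:1](=O)O`. C3 carries a methyl group and the cyano carbon C7. Its neighbour C5 carries the amino group and the carboxyl carbon C1. C3-C7 breaks, C5-C1 breaks, and C1-C7 forms. C5-C3 rises to a double bond. The cyano group therefore ends on the carboxyl carbon, and the molecule falls into two fragments. The reacting atoms C3, C5, C1 and C7 form a ring of four atoms at the transition state.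

The forecaster reasoned that bonding would be poor all round this four-membered arrangement, with no acid or base to help. It therefore expected a neutral shift of this kind to demand a great deal of energy. The forecaster thought that the linear cyano group could bond sideways to both carbons at once. It also thought that the amino group on C5 could support the developing double bond, and that C1 should be a reasonable acceptor for the migrating carbon. These effects were expected to trim the barrier and still leave it costly. On the geometry, the forecaster argued that both breaking bonds should be considerably stretched. It expected C3-C7 to be the less stretched of the two, since C7 would remain partly bound to both partners. It expected C5-C1 to be somewhat longer, because that bond would only break and C5 would get no new partner. The forecaster judged that the geometry would be balanced between the two ends of the path.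

Now the calculation, geometry first. In the starting minimum the optimised structure has C5-C1 at 1.55 Å at the reactant end of the path and C3-C7 at 1.47 Å. At the saddle point the bond to the carboxyl carbon appears as C5-C1 at 2.05 Å at the transition state. For this distance, the forecast of 2.10 Å for C5-C1 came out 0.05 Å too long, which counts as a hit. The bond to the cyano carbon is found as C3-C7 at 2.29 Å. The forecast of 2.00 Å for C3-C7 came out 0.29 Å too short. Set side by side, C3-C7 at the transition state, 2.29 Å, is longer than C5-C1, 2.05 Å. The forecast that C3-C7 would be the less stretched of the two does not hold. The new bond stands as C1-C7 at 2.26 Å at the transition state, against C1-C7 at 1.48 Å at the product end of the path.

The next question is how much bonding remains in the ring. Here by bond order is meant the Wiberg bond order in the IAO basis, by charge the IAO charge. The two breaking bonds can be compared directly: the bond order of C3-C7 at the transition state, 0.23, is smaller than that of C5-C1, 0.35. The new bond shows a bond order of 0.22 for C1-C7 at the transition state, and the bond between the two backbone carbons shows a bond order of 1.38 for C5-C3. In terms of progress, C3-C7 stands at 78% of its change in bond order, and C5-C1 stands at 62% of its change in bond order. For the bond being made, C1-C7 stands at 23% of its change in bond order. As to the sequence, along the path C3-C7 changes before C1-C7, and the path runs in one stage. The whole set has a synchronicity of 0.71 at the transition state. Over the set, the three forming and breaking bonds have made 54% of their change in bond order on average at the transition state. On where the saddle point lies: the blind forecast that the transition state would be central holds: the transition state is central.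

The energies remain. A word on convention: energies are given in electronic energy at B3LYP-D3(BJ)/def2-SVP in the gas phase, unless something else is named, and a barrier is counted from the minimum at the reactant end of the path. The two ends of the path are separated by a 17.9 kcal/mol reaction energy in electronic energy between the minima at the two ends of the path at B3LYP-D3(BJ)/def2-SVP in the gas phase. The climb to the four-membered ring of reacting atoms comes out as a barrier in electronic energy above the minimum at the reactant end of the path at B3LYP-D3(BJ)/def2-SVP in the gas phase that comes to 99.2 kcal/mol. Against that figure, the blind forecast of 55.0 kcal/mol for the barrier in electronic energy above the minimum at the reactant end of the path at B3LYP-D3(BJ)/def2-SVP in the gas phase came out 44.2 kcal/mol too low.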